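The question: for the step `C[n:2]1[n:4][n:1][c:3](-c2ccc(-c3c(F)c(F)c(F)c(F)c3F)cc2)[n:7]1>>C[N-:2][N+:7]#[C:3]c1ccc(-c2c(F)c(F)c(F)c(F)c2F)cc1.[N:4]#[N:1]`, how high is the barrier, how long are the two breaking bonds at the transition state, and where along the path does that transition state lie?

The forecaster reasoned that the price of this step would lie in the ring: the ring would be disrupted, and two bonds would have to stretch considerably before the new pi systems could form.

The structures as drawn show what is at stake. The reactant is a ring of one carbon and four nitrogen atoms, joined in the order N2, N4, N1, C3, N7. A methyl group is bonded to N2. C3 carries a benzene ring, and that ring carries a pentafluorophenyl group at its para position. Two ring bonds break, C3-N1 and N2-N4. N4 and N1 leave as dinitrogen, drawn with a triple bond between them. N2, N7 and C3 stay connected as an open chain, drawn with a triple bond between N7 and C3, a formal positive charge on N7 and a formal negative charge on N2. As drawn, from left to right, this step is a loss of dinitrogen from a 2,5-disubstituted tetrazole to a nitrile imine.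

The forecaster argued that the stability of dinitrogen should drive the step, while the cost of the ring should fix the height of the barrier. The forecaster reasoned that the carbon-nitrogen bond should be the longer of the two and should break more readily. It expected C3-N1 to be more stretched than N2-N4 at the transition state. The forecaster inferred that the pi systems of the nitrile imine and of dinitrogen would be only partly formed at that point. It concluded that the transition state should lie centrally along the path.

Now to the calculation. The level is ωB97M-V/def2-TZVP//B3LYP-D3(BJ)/def2-SVP in the gas phase and the energies are given in free energy (low modes after Grimme, 1 atm), unless something else is named; a barrier is counted from the reactant at its lowest located minimum. The step has a saddle point with a single imaginary frequency of 408i cm-1, and the path runs in one stage. The balance between the two sides comes to a reaction energy of 12.3 kcal/mol in free energy (low modes after Grimme, 1 atm) between the separate, relaxed molecules of the two sides at ωB97M-V/def2-TZVP//B3LYP-D3(BJ)/def2-SVP in the gas phase.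

How high is the climb from the reactant to the saddle point? On the geometries optimised at B3LYP-D3(BJ)/def2-SVP, the saddle point's and those of the minima on both sides, the barrier in free energy (low modes after Grimme, 1 atm) above the reactant at its lowest located minimum in the gas phase comes to 39.5 kcal/mol at B3LYP-D3(BJ)/def2-SVP, 38.3 kcal/mol at B3LYP-D3(BJ)/6-31G(d), 46.0 kcal/mol at PBE0-D3(BJ)/def2-TZVP, 47.5 kcal/mol at ωB97X-D/6-311+G(d,p) and 47.7 kcal/mol at ωB97M-V/def2-TZVP. The blind forecast of 38.0 kcal/mol for the barrier in free energy (low modes after Grimme, 1 atm) above the reactant at its lowest located minimum at ωB97M-V/def2-TZVP//B3LYP-D3(BJ)/def2-SVP in the gas phase was 9.7 kcal/mol too low.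

The next question concerns the ring bond at C3. The optimised structures have C3-N1 at 1.36 Å at the reactant end of the path and C3-N1 at 1.83 Å at the transition state. The forecast of 2.10 Å for C3-N1 was 0.27 Å too long. For the ring bond at N2, the computed path has N2-N4 at 1.33 Å at the reactant end of the path and N2-N4 at 2.17 Å at the transition state. The forecast of 1.95 Å for N2-N4 was 0.22 Å too short. The motion across the saddle point divides between these two bonds. Of the stretching of the two breaking bonds in the imaginary mode, C3-N1 makes up 81%, and of the stretching of the two breaking bonds in the imaginary mode, N2-N4 makes up 19%.

Bond orders and charges are the next measure. By bond order is meant the Wiberg bond order in the IAO basis, by charge the IAO charge, at B3LYP-D3(BJ)/def2-SVP. The saddle point shows C3-N1 with a bond order of 0.50 at the transition state and N2-N4 with a bond order of 0.32. The bond order of N2-N4 at the transition state, 0.32, is smaller than that of C3-N1, 0.50. Two of the bonds that remain in the fragments have C3-N7 with a bond order of 1.84 at the transition state and N4-N1 with a bond order of 2.53. At the atom that carries the methyl group, the calculation assigns a charge of 0.15 e on N2 at the reactant end of the path and a charge of -0.17 e on N2 at the transition state. At the first of the departing nitrogens it assigns a charge of -0.10 e on N4 at the reactant end of the path and a charge of -0.04 e on N4 at the transition state. The second of them has a charge of -0.22 e on N1 at the reactant end of the path and a charge of -0.06 e on N1 at the transition state.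

How far along the path does the saddle point stand? C3-N1 has covered 63% of the way to its product bond order, and N2-N4 has covered 76% of the way to its product bond order. On average the two breaking bonds stand at 69% of their change in bond order. The blind forecast that the transition state would be central does not hold: this is a late transition state.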